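In `C[C@H:2]1[CH:7]=[CH:4][CH2:8][N:9]=[N:3]1>>C/[CH:2]=[CH:7]\[CH:4]=[CH2:8].[N:9]#[N:3]`, the bonds that have to break are C2-N3 and C8-N9. As drawn, from left to right, this step is a retro-Diels-Alder loss of dinitrogen from a 3,6-dihydropyridazine to a diene. The reactant is a six-membered ring running C2, C7, C4, C8, N9, N3, with a double bond between C7 and C4 and another between N9 and N3. C2 is a stereocentre carrying a methyl group and one hydrogen, while C8 is a methylene carbon with two hydrogens. N9-N3 rises to a triple bond, and the two nitrogens leave as dinitrogen. Among the four ring carbons, C2-C7 rises to a double bond, C4-C8 rises to a double bond, and C7-C4 drops to a single bond. The stereocentre at C2 is gone in the diene, where the methyl group and C4 stand cis across the C2-C7 double bond. The geometries are those optimised in the gas phase, and a solvent model enters by single-point energies on them; a barrier is counted from the reactant at its lowest located minimum; the barriers told here are electronic energies, all at B3LYP-D3(BJ)/def2-SVP. For this step a barrier of 11.9 kcal/mol in the gas phase stands beside one of 13.1 kcal/mol in a conductor-like polarizable continuum model of toluene, and the shift is +1.2 kcal/mol. With 345 steps of this class counted, this change of medium moves the barrier by +1.0 kcal/mol in the median; +0.5 kcal/mol to +1.2 kcal/mol covers eight of ten steps; this step, itself counted, lies at the upper edge of that span. As for a further step of this class, to get the barrier in the conductor-like model of toluene, add 1.0 kcal/mol to the one in the gas phase, the margin being 0.5 kcal/mol, the span's greatest distance from the median; the margin is on the shift alone, not on how true the continuum model is. Carried out on this step, the rule gives 11.9 kcal/mol plus 1.0 kcal/mol, that is 12.9 kcal/mol, while the conductor-like model of toluene gives 13.1 kcal/mol, and that leaves 0.2 kcal/mol, inside the margin; with nothing added the gap would be 1.2 kcal/mol.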